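In `CCC[CH2:4]/[CH:8]=[CH:3]\[CH:1]=[CH:7]/[CH:2]=[CH2:5]>>CCC/[CH:4]=[CH:8]/[CH:3]=[CH:1]\[CH:7]=[CH:2]/[CH3:5]`, C4 carries a propyl chain and H4, and it stands next to C8, where a conjugated chain of double bonds begins. At the far end of that chain lies C5, a methylene end with no substituent. H4-C4 breaks and H4-C5 forms. C4-C8, C3-C1 and C7-C2 each rise to a double bond, while C8-C3, C1-C7 and C2-C5 each drop to a single bond.

The step drawn here, read from left to right, is a [1,7]-sigmatropic hydrogen shift.

What should the climb cost? The forecaster reasoned that a plain hydrocarbon with no heteroatom would offer nothing to polarize the transfer. It reasoned that the barrier would be set mainly by twisting the chain into a helix and by the partly broken and partly formed bonds to H4.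

And what should the step release? The forecaster reasoned that added alkyl substitution on the double bonds of the product would make it the more stable side. It expected cis geometries in the new chain to limit that gain.

How high is the saddle point? For all the energies from here on, the level is ωB97M-V/def2-TZVP//B3LYP-D3(BJ)/def2-SVP in the gas phase and the energies are given in electronic energy, unless something else is named; a barrier is counted from the reactant at its lowest located minimum. The calculation gives a 27.3 kcal/mol barrier in electronic energy above the reactant at its lowest located minimum at ωB97M-V/def2-TZVP//B3LYP-D3(BJ)/def2-SVP in the gas phase. The blind forecast of 23.0 kcal/mol for the barrier in electronic energy above the reactant at its lowest located minimum at ωB97M-V/def2-TZVP//B3LYP-D3(BJ)/def2-SVP in the gas phase was 4.3 kcal/mol too low.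

What happens to this number from one kind of energy to the next? Zero-point energy comes in with a 24.4 kcal/mol barrier in electronic energy with zero-point energy above the reactant at its lowest located minimum at ωB97M-V/def2-TZVP//B3LYP-D3(BJ)/def2-SVP in the gas phase. Next comes a 23.6 kcal/mol barrier in enthalpy above the reactant at its lowest located minimum at ωB97M-V/def2-TZVP//B3LYP-D3(BJ)/def2-SVP in the gas phase.

The free energy of activation is the difference in free energy between the transition state and the reactant, and it is the quantity that enters a rate. The harmonic treatment yields a 26.4 kcal/mol barrier in free energy (harmonic, 1 atm) above the reactant at its lowest located minimum at ωB97M-V/def2-TZVP//B3LYP-D3(BJ)/def2-SVP in the gas phase. The other standard state yields a 26.4 kcal/mol barrier in free energy (harmonic, 1 M) above the reactant at its lowest located minimum at ωB97M-V/def2-TZVP//B3LYP-D3(BJ)/def2-SVP in the gas phase. With the low modes treated after Grimme, the step shows a 25.7 kcal/mol barrier in free energy (low modes after Grimme, 1 atm) above the reactant at its lowest located minimum at ωB97M-V/def2-TZVP//B3LYP-D3(BJ)/def2-SVP in the gas phase. That treatment at the other standard state comes to a 25.7 kcal/mol barrier in free energy (low modes after Grimme, 1 M) above the reactant at its lowest located minimum at ωB97M-V/def2-TZVP//B3LYP-D3(BJ)/def2-SVP in the gas phase.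

Where does the count begin? The minimum at the reactant end of the path is a starting point of its own. Counted from there, the computed step has a 21.5 kcal/mol barrier in electronic energy above the minimum at the reactant end of the path at ωB97M-V/def2-TZVP//B3LYP-D3(BJ)/def2-SVP in the gas phase.

Where does the step lead? The path has a reaction energy of -3.2 kcal/mol in electronic energy between the minima at the two ends of the path at ωB97M-V/def2-TZVP//B3LYP-D3(BJ)/def2-SVP in the gas phase. The same path has a reaction energy of -3.9 kcal/mol in electronic energy between the minima at the two ends of the path at B3LYP-D3(BJ)/def2-SVP in the gas phase. The two sides have a reaction energy of -2.7 kcal/mol in electronic energy between the separate, relaxed molecules of the two sides at ωB97M-V/def2-TZVP//B3LYP-D3(BJ)/def2-SVP in the gas phase. The blind forecast of -4.0 kcal/mol for the reaction energy in electronic energy between the separate, relaxed molecules of the two sides at ωB97M-V/def2-TZVP//B3LYP-D3(BJ)/def2-SVP in the gas phase was 1.3 kcal/mol too low, which counts as a hit.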